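How high is the barrier for this amide to turn over? Before you answer, go to the drawing and read it atom by atom.

Here is the molecule: `[O:1]=[C:7]([CH2:2]C[C@@H]1C[C@@H]2C[C@H](NC[C@@H]2CC1)C(=O)O)[NH:4][c:6]1n[nH]n[n:3]1`

You see a carboxylic acid on a saturated ring, on the carbon beside the ring amine. That ring is fused to a second saturated ring, and this second ring carries the side chain. Follow the chain outward along its methylene groups and you reach C2, then the carbonyl carbon C7 with its oxygen O1. C7 is bonded to N4, which holds H4 and C6. C6 belongs to a tetrazole ring, all nitrogen apart from C6, and N3 is its ring neighbour.

The motion is a turn about the bond from carbon to nitrogen of an N-aryl amide. Around this bond, C7 holds O1 and C2, while N4 holds H4 and the tetrazole ring.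

The source of both energies and geometries is OrbMol v2 (a neural network potential). What does the drawing leave open? Which group stands beside O1 in each form? How far does the turn go? Does C7-N4 stretch on the way up, and does N4 stay flat? Does the tetrazole ring sit still?

Take them in order. At the start H4 stands on the side of O1, and at the end C6 does. At the start the torsion O1-C7-N4-H4 is about 5°, at the transition state 68°, at the end about 175°. At the transition state both groups on N4 lean toward O1, one on each face of the carbonyl plane. C7-N4 goes from 1.39 Å at the start to 1.46 Å in the transition structure and to 1.38 Å at the end. The angle sum at N4 is 360° at the start, about 340° at the saddle point and 359° at the end. What about the other bonds at C7? C7-O1 passes from 1.21 Å at the start to 1.20 Å at the saddle and to 1.21 Å at the end. C7-C2 moves from 1.51 Å through 1.50 Å at the saddle point to 1.52 Å. And the tetrazole ring? A turn about N4-C6 comes with the motion. The departure from flat about N4-C6 passes from about 15° through about 35° at the saddle point to about 10°.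

Now for the energies. Numbers mean gas-phase electronic energy, counted from the starting form, except where stated. You pay a climb of 13.4 kcal/mol in electronic energy to the saddle point, and the answer to our opening question is a free energy barrier of 13.3 kcal/mol at 298 K and one atmosphere (low modes treated after Grimme). A single initial conformer underlies the barrier. Where does the end lie? The end lies at 0.9 kcal/mol in electronic energy against the start, which counts as level. Only one of the two paths over the top was followed. And the free energy? In free energy at 298 K, the end minus the start is 0.9 kcal/mol. OrbMol v2 stands in for ωB97M-V in def2-TZVPD.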